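What is the barrier of the step `Clc1ccccc1[N:2]=[N+:3]=[N-:1].N#C[C:5]#[C:9]C#N>>N#C[c:5]1[n:2](-c2ccccc2Cl)[n:3][n:1][c:9]1C#N`, and on what does its number depend?

Start with the drawing. N2 carries a benzene ring with a chlorine on the carbon next to the point of attachment. N2 is bonded to N3, and N3 to the terminal N1. The formal charges are plus on N3 and minus on N1. C5 and C9 are the two alkyne carbons, joined by a triple bond, and each bears a cyano group. Two bonds form, N2-C5 and N1-C9. The product holds a five-membered ring with three adjacent nitrogens, and both cyano groups and the chlorinated ring stay in place.

As drawn, from left to right, this step is a 1,3-dipolar cycloaddition of an azide to an alkyne.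

Three questions stay open. How high is the saddle point in bare electronic energy? What happens to that number as each thermal term enters? And what does it become from another starting point?

The level is ωB97M-V/def2-TZVP//B3LYP-D3(BJ)/def2-SVP in the gas phase, the energies are given in electronic energy and a barrier is counted from the separated molecules, unless something else is named. The calculation assigns this step a barrier that comes to 13.7 kcal/mol in electronic energy above the separated molecules at ωB97M-V/def2-TZVP//B3LYP-D3(BJ)/def2-SVP in the gas phase.

Now the kinds of energy, one by one. Zero-point energy is the vibrational energy that a molecule keeps even in its lowest vibrational state. Including it, the step has a barrier that comes to 14.1 kcal/mol in electronic energy with zero-point energy above the separated molecules at ωB97M-V/def2-TZVP//B3LYP-D3(BJ)/def2-SVP in the gas phase. The next term is enthalpy, which brings a barrier that comes to 13.7 kcal/mol in enthalpy above the separated molecules at ωB97M-V/def2-TZVP//B3LYP-D3(BJ)/def2-SVP in the gas phase. Free energy in the harmonic treatment comes next, with a barrier that comes to 25.2 kcal/mol in free energy (harmonic, 1 atm) above the separated molecules at ωB97M-V/def2-TZVP//B3LYP-D3(BJ)/def2-SVP in the gas phase. Treating the low modes after Grimme yields a barrier that comes to 26.0 kcal/mol in free energy (low modes after Grimme, 1 atm) above the separated molecules at ωB97M-V/def2-TZVP//B3LYP-D3(BJ)/def2-SVP in the gas phase. The standard state remains. With the harmonic treatment, the new standard state brings a barrier that comes to 23.3 kcal/mol in free energy (harmonic, 1 M) above the separated molecules at ωB97M-V/def2-TZVP//B3LYP-D3(BJ)/def2-SVP in the gas phase. With the Grimme treatment, the figure is a barrier that comes to 24.1 kcal/mol in free energy (low modes after Grimme, 1 M) above the separated molecules at ωB97M-V/def2-TZVP//B3LYP-D3(BJ)/def2-SVP in the gas phase. At B3LYP-D3(BJ)/def2-SVP in the gas phase, free energy (harmonic, 1 M) in place of electronic energy raises the barrier, counted from the separated molecules, by 9.6 kcal/mol.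

From where is the barrier counted? The step also has a barrier that comes to 18.7 kcal/mol in electronic energy above the complex of the two partners at ωB97M-V/def2-TZVP//B3LYP-D3(BJ)/def2-SVP in the gas phase. The same start in free energy brings a barrier that comes to 20.6 kcal/mol in free energy (harmonic, 1 M) above the complex of the two partners at ωB97M-V/def2-TZVP//B3LYP-D3(BJ)/def2-SVP in the gas phase. Counted from the complex of the two partners the barrier in electronic energy at B3LYP-D3(BJ)/def2-SVP in the gas phase is 6.7 kcal/mol higher than counted from the separated molecules. One caution: in a basis of this size each partner borrows the other's basis functions once the two are close, which lowers the complex and the transition state by a few kcal/mol against the separated molecules (basis-set superposition).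

Where does the step lead? The geometry method gives a reaction energy that comes to -59.0 kcal/mol in electronic energy between the minima at the two ends of the path at B3LYP-D3(BJ)/def2-SVP in the gas phase. The step has a reaction energy that comes to -68.1 kcal/mol in electronic energy between the minima at the two ends of the path at ωB97M-V/def2-TZVP//B3LYP-D3(BJ)/def2-SVP in the gas phase.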